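As drawn in `[CH:2]#[N+:4][NH-:1].CN(Cc1ccccc1)[C:6]#[N:8]>>CN(Cc1ccccc1)[c:6]1[nH:1][n:4][cH:2][n:8]1`, the nitrile imine carries one hydrogen at each of its ends, on C2 and on N1, and the cyano group of the second molecule stands on an amine nitrogen that also bears a methyl group and a benzyl group. As drawn, from left to right, this step is a 1,3-dipolar cycloaddition of a nitrile imine to a nitrile. In the nitrile imine, C2 is triply bonded to N4, which carries the formal positive charge, and N4 is singly bonded to N1, which carries the formal negative charge. In the second molecule, C6 is attached to the amine nitrogen and N8 is the terminal atom of the cyano group. C2-N8 forms and N1-C6 forms in the same step. The triple bonds C2-N4 and N8-C6 are drawn as ring bonds in the product, `CN(Cc1ccccc1)[c:6]1[n:8][cH:2][n:4][nH:1]1`, a five-membered ring of three nitrogens and two carbons that has no formal charges. There C6 bears the amine nitrogen, N1 and C2 each bear a hydrogen, and N4 and N8 bear none. Both barriers are electronic energies in the gas phase, counted from the separated molecules, on geometries from B3LYP-D3(BJ)/def2-SVP. This step's barrier is 8.6 kcal/mol at B3LYP/def2-SVP and 3.8 kcal/mol at B3LYP-D3(BJ)/def2-SVP: it moves by -4.8 kcal/mol. That move has a median of -5.7 kcal/mol in its class (39 steps computed alike) and runs from -6.8 kcal/mol to -4.6 kcal/mol in eight of ten: this step lies inside that span. For a next step computed alike expect the barrier at B3LYP-D3(BJ)/def2-SVP within 1.1 kcal/mol of its barrier at B3LYP/def2-SVP plus the class's median: it held in eight of ten or more of these steps. 4.8 kcal/mol is this step's miss with nothing added, 0.9 kcal/mol its miss with the median added (8.6 kcal/mol gives 2.9 kcal/mol, against 3.8 kcal/mol at B3LYP-D3(BJ)/def2-SVP); the second is within the allowance. This step belongs to the 39 steps counted.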